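The reactant `COC[n:5]1[n:9][n:2][c:3](C(=O)OC)[n:4]1` carries a methoxymethyl group on N5, bonded through its methylene carbon, and a methyl ester group on C3, bonded through its carbonyl carbon. The step is drawn as `COC[n:5]1[n:9][n:2][c:3](C(=O)OC)[n:4]1>>COC[N-:5][N+:4]#[C:3]C(=O)OC.[N:9]#[N:2]`.

As drawn, from left to right, this step is a loss of dinitrogen from a 2-substituted tetrazole to a nitrile imine.

What does the ring hold? It has five atoms, four nitrogens and one carbon, and none of them bears hydrogen. N5 stands between N4 and N9, and C3 stands between N2 and N4.

Which bonds break? Two do, C3-N2 and N5-N9. Nothing new is drawn between atoms that stood apart in the reactant.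

What comes away? N2 and N9 depart as a pair, `[N:9]#[N:2]`, with N9-N2 drawn as a triple bond.

What is left? The open chain `COC[N-:5][N+:4]#[C:3]C(=O)OC` has C3-N4 drawn as a triple bond. N4 carries the formal positive charge and N5 the formal negative charge. The ester group now stands on a carbon with two neighbours, N4 and the carbonyl carbon. N5 has two neighbours as well, N4 and the methylene carbon.

One level serves throughout, B3LYP-D3(BJ)/def2-SVP, and the energies are electronic; the geometries are those optimised in the gas phase, and a solvent model enters by single-point energies on them; every barrier is taken from the reactant at its lowest located minimum.

The barrier of this step is 39.4 kcal/mol in the gas phase, 41.6 kcal/mol in a conductor-like polarizable continuum model of toluene; that makes a shift of +2.2 kcal/mol.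

With 274 steps of this class counted, the median of the shifts is +1.7 kcal/mol, and +0.6 kcal/mol to +2.0 kcal/mol is the span of eight in ten; this step is one of the counted; it lies above that span.

Turning to a further step of this class, the barrier in the conductor-like model of toluene is estimated as the one in the gas phase plus 1.7 kcal/mol, the margin being 1.1 kcal/mol, the farthest that the span runs from its median; the margin speaks of the shift alone and leaves open whether the continuum model is right; with 1.1 kcal/mol of margin on 1.7 kcal/mol, eight cases of ten share the sign of the shift, while its size runs from +0.6 kcal/mol to +2.0 kcal/mol.

Taking this step as the case, 39.4 kcal/mol plus 1.7 kcal/mol is 41.1 kcal/mol; in the conductor-like model of toluene the calculation finds 41.6 kcal/mol; the two lie 0.5 kcal/mol apart, inside the margin; had nothing been added, 2.2 kcal/mol would lie between the two; a step past the span's end nearer the median may still be inside the margin, which goes by the longer side.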